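The reaction is `[H]/N=C(\C)C(=O)/[NH+:2]=[C-:7]/[H].C=[CH2:8]>>[H]/N=C(\C)C(=O)[NH:2][CH2:7][CH:8]=C`. In the first reactant, `[H]/N=C(\C)C(=O)/[NH+:2]=[C-:7]/[H]`, the carbon C7 is drawn with a negative formal charge and carries one hydrogen atom. Its only heavy neighbour is N2, drawn with a positive formal charge and a double bond to C7. N2 bears a hydrogen atom and is attached to a carbonyl carbon, which in turn is linked to an imine carbon that holds a methyl group. The second reactant, `C=[CH2:8]`, is ethene. One of its two carbon atoms is C8, and one of the hydrogen atoms on that carbon is H8.

The product, `[H]/N=C(\C)C(=O)[NH:2][CH2:7][CH:8]=C`, shows what has to happen. C7 has become a methylene carbon between N2 and C8, and the vinyl group of the alkene has been kept. Three bonds change as drawn. C8-H8 breaks. C7-H8 forms. C7-C8 forms. C7 thus enters a carbon-hydrogen bond of the alkene, and the three reacting atoms C7, C8 and H8 make up a ring of three atoms at the transition state. The link C7-N2, drawn double in the reactant, drops to a single bond in the product.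

Three questions remain open. How does the path run between the two ends? Where on it does the transition state lie? How high is the barrier?

Two conventions come in here. For everything that follows, bond orders are Wiberg bond orders in the IAO basis and charges are IAO charges. In addition, energies are given in electronic energy at B3LYP-D3(BJ)/def2-SVP in the gas phase, unless something else is named, and a barrier is counted from the complex of the two partners.

As for the course of the path, the calculation finds that the path runs in one stage. A point on the reactant side of the summit shows where H8 stands between its two carbon atoms and how distant C7 is from C8. The calculation gives that at 25% of the stretch of the path in which the bonds change the electronic energy at B3LYP-D3(BJ)/def2-SVP in the gas phase is 5.6 kcal/mol above the complex of the two partners, with C7-H8 at 1.76 Å (bond order 0.12), C7-C8 at 2.60 Å (0.11), C8-H8 at 1.12 Å (0.82).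

The next thing to locate is the summit. According to the calculation, the transition state comes at 60% of the stretch of the path in which the bonds change. In addition, judged by how far the bond changes have come, the transition state is central.

How far along the path does each of the three bonds reach the midpoint of its change? For the new bond to hydrogen the calculation gives that C7-H8 reaches half of its change at 58% of the stretch of the path in which the bonds change. For the old bond to hydrogen, C8-H8 reaches half of its change at 58% of that stretch. For the carbon-carbon bond, C7-C8 reaches half of its change at 63% of that stretch.

On the product side of the summit the same three distances are worth reading again, with attention to the carbon atom that now holds H8. The calculation gives that at 73% of the stretch of the path in which the bonds change the electronic energy at B3LYP-D3(BJ)/def2-SVP in the gas phase is 4.8 kcal/mol above the complex of the two partners, with C7-H8 at 1.12 Å (bond order 0.82), C7-C8 at 2.21 Å (0.67), C8-H8 at 1.67 Å (0.12).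

What remains is the height of the summit. For this insertion the calculation gives a barrier of 13.1 kcal/mol in electronic energy above the complex of the two partners at B3LYP-D3(BJ)/def2-SVP in the gas phase. A single-point energy on the same geometries gives a barrier of 19.1 kcal/mol in electronic energy above the complex of the two partners at ωB97M-V/def2-TZVP//B3LYP-D3(BJ)/def2-SVP in the gas phase.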